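`C[Si](C)(C)[N:2]=[N+:6]=[N-:8].COC[CH:1]=[CH2:7]>>COC[C@H:1]1[N:8]=[N:6][N:2]([Si](C)(C)C)[CH2:7]1`

`C[Si](C)(C)[N:2]=[N+:6]=[N-:8].C1CC1[CH:1]=[CH2:7]>>C[Si](C)(C)[N:2]1[N:6]=[N:8][C@H:1](C2CC2)[CH2:7]1`

The two reactions drawn here belong to one class: read from left to right, each is a 1,3-dipolar cycloaddition of an azide to an alkene.

Shared by the methoxymethyl member and the cyclopropyl member: the azide partner, trimethylsilyl azide, a chain of three nitrogens. N2 carries the silicon, N6 in the middle carries the formal plus charge, and N8 at the end carries the formal minus charge. The other partner in each is a terminal alkene: C7 is the bare methylene end, and C1 is the inner alkene carbon, with one hydrogen and the group.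

Two bonds form in both: N2-C7 and N8-C1. No bond is drawn as breaking outright. C7-C1 drops to a single bond, and N2-N6 drops to a single bond.

The one thing changed is the group on C1. In the methoxymethyl member, C1 bears a methylene carbon joined to an oxygen, and that oxygen carries a methyl. In the cyclopropyl member, C1 bears one carbon of a three-membered carbon ring. So in both, the group sits directly on an atom that gains a bond.

Each product is a five-membered ring of N2, N6, N8, C1 and C7. The silyl group stays on N2, N6 and N8 are joined by a double bond as drawn, C7 is a ring methylene, and C1 is a stereocentre drawn in one configuration.

The level and the medium stay the same throughout: B3LYP-D3(BJ)/def2-SVP, in the gas phase; which barrier is the lower is said only for gaps over 1.0 kcal/mol; either member's barrier starts from the separated molecules; both kinds of energy rest on the geometries computed at B3LYP-D3(BJ)/def2-SVP, and the harmonic frequencies are computed there too; 298.15 K and 1 atm, ideal gas, are the conditions of the free energies; from two separated molecules a barrier in free energy also counts the free motion that is lost when the two move as one at the saddle point, which the electronic energy leaves out.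

In electronic energy the barrier is 16.6 kcal/mol for the methoxymethyl member and 18.6 kcal/mol for the cyclopropyl member; the gap is 2.0 kcal/mol, and the lower barrier is the methoxymethyl member's.

The methoxymethyl member comes to a barrier of 30.2 kcal/mol in free energy, the cyclopropyl member to one of 31.6 kcal/mol; the gap is 1.4 kcal/mol, and the lower barrier is the methoxymethyl member's.

Going from electronic energy to free energy, the barrier of the methoxymethyl member moves by +13.6 kcal/mol, that of the cyclopropyl member by +13.0 kcal/mol; the gap between the two, counted as the cyclopropyl member's barrier less the methoxymethyl member's, changes from +2.0 kcal/mol to +1.4 kcal/mol, by 0.6 kcal/mol.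

With 490 pairs of 505 reactions of this class counted, 13.8 kcal/mol is the median size of a barrier's move and 0.5 kcal/mol that of a gap's; eight of ten gaps move by 1.0 kcal/mol or less; of the 278 pairs whose gap is called in electronic energy, the order is kept in free energy by 222, turned round by none and too close to call for 56; this pair is one of those counted.

Turning to a further pair of the class, take the gap in electronic energy as the estimate of the gap in free energy, usually to within 1.0 kcal/mol; a barrier by itself moves by 13.8 kcal/mol in the median, at least twice as far as a gap (0.5 kcal/mol); the 1.0 kcal/mol comes from the spread of the gaps' moves and holds nothing of the error of the harmonic treatment.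

For this pair the gap's move is 0.6 kcal/mol: within the 1.0 kcal/mol of eight in ten; the methoxymethyl member has the lower barrier in electronic energy and in free energy alike: the order holds.

How often such an estimate holds was counted on some computed cases of the class; for further cases it may hold less often.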